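What has to happen to the bonds in `C[C:6](=[O:2])[CH:3]=[C:8]=[O:5].COC[C:1]#[CH:4]>>COC[c:1]1[c:8](=[O:5])[cH:3][c:6](C)[o:2][cH:4]1`, and how far along its path does the saddle point of this step lie?

Two bonds have to be made, O2-C4 and C8-C1, and the bonds around them change order. The step drawn here, read from left to right, is a [4+2] cycloaddition of an alpha-oxoketene with an alkyne to a 4H-pyran-4-one.

Let us go through the atoms one at a time, starting with the molecule on the left, `C[C:6](=[O:2])[CH:3]=[C:8]=[O:5]`. Its chain runs from a methyl group to C6, which carries the ketone oxygen O2, on to C3, which carries one hydrogen, and on to C8, the ketene carbon, which carries O5. Read that way, O2, C6, C3 and C8 make up one unbroken stretch of four atoms, with O2 at one end and C8 at the other. Those two ends are the atoms that take up the new bonds.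

The other molecule, `[CH:4]#[C:1]COC`, is an alkyne with two reacting carbons. C4 is the end of the triple bond and bears one hydrogen. C1 is the inner carbon of the triple bond, and it bears the methoxymethyl group: a methylene joined to an ether oxygen, which carries a methyl group.

Now join the ends. O2-C4 forms between the ketone oxygen and the alkyne carbon with the hydrogen. C8-C1 forms between the ketene carbon and the alkyne carbon with the methoxymethyl group. Walk round the product, `COC[c:1]1[cH:4][o:2][c:6](C)[cH:3][c:8]1=[O:5]`: O2, C4, C1, C8, C3, C6 and back to O2. The drawn product holds a six-membered ring with one oxygen in it.

Next, the bonds inside that ring. O2-C6 drops to a single bond. C6-C3 rises to a double bond. C3-C8 drops to a single bond. C4-C1 drops from a triple to a double bond. O5 stands on C8 as a double-bonded oxygen on both sides of the arrow.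

Look at what each reacting atom bears in the product. C6 keeps its methyl group and stands next to the ring oxygen O2. C1 keeps the methoxymethyl group and stands next to C8. C3 and C4 each keep their hydrogen.

Hold on to the two forming bonds, O2-C4 and C8-C1: the path from the saddle point down to both ends tells how far each has come.

Counted from the complex of the two partners, the energies are electronic, at B3LYP-D3(BJ)/def2-SVP in the gas phase; how far a bond has come is measured by the share made of its change in Wiberg bond order from end to end of the path. This step's barrier is 19.5 kcal/mol and its reaction energy -60.8 kcal/mol. The saddle point in numbers: O2-C4 2.21 Å (bond order 0.18) and C8-C1 2.17 Å (bond order 0.29). 21%: so far, on the mean, the two forming bonds have come at the saddle point; over 102 steps of the class, computed alike, the median is 24%, and the middle eight tenths run from 15% to 27%: this step lies inside that span. Of these steps the half with a reaction energy of -58.8 kcal/mol or under has its saddle points at a median of 21%, the other half at 26%: in this class the bonds have come less far at the saddle points of the more downhill steps; this step is of the more downhill half. The 116 classes computed alike, cut in three by their median reaction energies: in the most downhill third (-107.7 kcal/mol to -31.9 kcal/mol) the classes' saddle points lie at a median of 27%, in the middle third at 40%, in the third at the uphill end (-6.0 kcal/mol to +37.8 kcal/mol) at 51%; this step's class, at -58.8 kcal/mol, is of the first third; for related steps textbooks know this direction, the more downhill the earlier the saddle point, as the Hammond postulate. Over the steps of this step's class the bond in O2-C4's place is the further along at the saddle point in 0 of every 100, the one in C8-C1's place in 81; in 19 the two are level or no call can be made; for this step no call can be made. A next step of this step's class has 9 points to allow for around the class's median: eight of ten or more of its steps keep within that; less far the more downhill that next step is.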